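`C[C:5](C)=[N+:9]=[N-:8].COC(=O)C[C:3]#[CH:4]`

Let us start with what is on the board. C5 carries two methyl groups and is bonded to N9, and N9 is bonded to the terminal N8. On the alkyne, C4 is the end carbon and bears a hydrogen. C3 carries a methylene, and that methylene leads to the methyl ester group, which therefore sits one carbon away from C3. The step as drawn is `C[C:5](C)=[N+:9]=[N-:8].COC(=O)C[C:3]#[CH:4]>>COC(=O)C[C:3]1=[CH:4][N:8]=[N:9][C:5]1(C)C`. The step drawn here, read from left to right, is a 1,3-dipolar cycloaddition of a diazo compound to an alkyne. Two bonds form, C5-C3 and N8-C4. The product is drawn as a five-membered ring.

How hard should this be? The forecaster reasoned that the two methyl groups on C5 would make the diazo compound a strongly nucleophilic dipole. The forecaster reasoned that the methylene would keep the ester group out of conjugation with the triple bond. It expected a moderate orbital gap between dipole and alkyne. The forecaster judged the barrier from that gap. The forecaster reasoned that trading one pi bond of the alkyne and one of the dipole for new single bonds would release a great deal of energy. It expected the saturated quaternary carbon C5 to hold the product short of the most exothermic cases.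

Now we need numbers. What follows is electronic energy at ωB97M-V/def2-TZVP on geometries from B3LYP-D3(BJ)/def2-SVP in the gas phase, with each barrier counted from the separated molecules, wherever nothing else is named. The calculation arrives at a barrier that comes to 12.7 kcal/mol in electronic energy above the separated molecules at ωB97M-V/def2-TZVP//B3LYP-D3(BJ)/def2-SVP in the gas phase. The blind forecast of 15.0 kcal/mol for the barrier in electronic energy above the separated molecules at ωB97M-V/def2-TZVP//B3LYP-D3(BJ)/def2-SVP in the gas phase came out 2.3 kcal/mol too high.

Let us walk along the kinds of energy for this same saddle point. With zero-point terms included, we write a barrier that comes to 14.2 kcal/mol in electronic energy with zero-point energy above the separated molecules at ωB97M-V/def2-TZVP//B3LYP-D3(BJ)/def2-SVP in the gas phase. Enthalpy brings us a barrier that comes to 13.5 kcal/mol in enthalpy above the separated molecules at ωB97M-V/def2-TZVP//B3LYP-D3(BJ)/def2-SVP in the gas phase. The harmonic treatment of free energy gives us a barrier that comes to 27.0 kcal/mol in free energy (harmonic, 1 atm) above the separated molecules at ωB97M-V/def2-TZVP//B3LYP-D3(BJ)/def2-SVP in the gas phase.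

The treatment after Grimme places each vibration's entropy between that of a harmonic oscillator and that of a free rotor, the softer the vibration the closer to the rotor, while zero-point energy and enthalpy stay harmonic. Applying it, we arrive at a barrier that comes to 27.6 kcal/mol in free energy (low modes after Grimme, 1 atm) above the separated molecules at ωB97M-V/def2-TZVP//B3LYP-D3(BJ)/def2-SVP in the gas phase. We then change the standard state and write a barrier that comes to 25.1 kcal/mol in free energy (harmonic, 1 M) above the separated molecules at ωB97M-V/def2-TZVP//B3LYP-D3(BJ)/def2-SVP in the gas phase. Beside it goes a barrier that comes to 25.7 kcal/mol in free energy (low modes after Grimme, 1 M) above the separated molecules at ωB97M-V/def2-TZVP//B3LYP-D3(BJ)/def2-SVP in the gas phase.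

Now we keep the structures and change the method. With the saddle point and the minima on both sides kept as optimised at B3LYP-D3(BJ)/def2-SVP, the barrier in electronic energy above the separated molecules in the gas phase comes to 9.2 kcal/mol at B3LYP-D3(BJ)/def2-SVP, 7.9 kcal/mol at B3LYP-D3(BJ)/6-31G(d), 8.9 kcal/mol at PBE0-D3(BJ)/def2-SVP, 14.7 kcal/mol at ωB97X-D/def2-TZVP and 12.7 kcal/mol at ωB97M-V/def2-TZVP. Let us take each one against the level of the geometry. From B3LYP-D3(BJ)/def2-SVP to B3LYP-D3(BJ)/6-31G(d)//B3LYP-D3(BJ)/def2-SVP the barrier, counted from the separated molecules, falls by 1.3 kcal/mol; both barriers are in electronic energy in the gas phase. Next on the board, from B3LYP-D3(BJ)/def2-SVP to PBE0-D3(BJ)/def2-SVP//B3LYP-D3(BJ)/def2-SVP the barrier, counted from the separated molecules, moves by 0.3 kcal/mol: the two values count as about the same; both barriers are in electronic energy in the gas phase. The remaining comparison is this: from B3LYP-D3(BJ)/def2-SVP to ωB97X-D/def2-TZVP//B3LYP-D3(BJ)/def2-SVP the barrier, counted from the separated molecules, rises by 5.5 kcal/mol; both barriers are in electronic energy in the gas phase.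

Where does the step lead? The path ends with a -51.0 kcal/mol reaction energy in electronic energy between the minima at the two ends of the path at B3LYP-D3(BJ)/def2-SVP in the gas phase. We also write a -56.3 kcal/mol reaction energy in electronic energy between the minima at the two ends of the path at ωB97M-V/def2-TZVP//B3LYP-D3(BJ)/def2-SVP in the gas phase. The board then carries a -61.7 kcal/mol reaction energy in electronic energy between the separate, relaxed molecules of the two sides at ωB97M-V/def2-TZVP//B3LYP-D3(BJ)/def2-SVP in the gas phase. The blind forecast of -41.0 kcal/mol for the reaction energy in electronic energy between the separate, relaxed molecules of the two sides at ωB97M-V/def2-TZVP//B3LYP-D3(BJ)/def2-SVP in the gas phase came out 20.7 kcal/mol too high.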